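In this case the forecaster worked from a deliberately narrow view. It saw the structures, the bonds that change, the level and the medium, and it saw no number of the calculation. The step under discussion is `Fc1ccc(/[C:4]([CH:10]=[CH2:9])=[CH:2]/[CH:8]=[CH:6]\[CH3:3])cc1>>Fc1ccc([C:4](=[CH:10]/[CH3:9])/[CH:2]=[CH:8]\[CH:6]=[CH2:3])cc1`. As drawn, from left to right, this step is a [1,7]-sigmatropic hydrogen shift. The drawn structures give the following account. In the reactant, C3 is a methyl carbon at one end of the chain C3, C6, C8, C2, C4, C10, C9, and C9 is a methylene end at the other. C4, inside the chain, carries the fluorinated aryl ring. H3-C3 breaks and H3-C9 forms. Along the chain, C3-C6, C8-C2 and C4-C10 rise to double bonds, while C6-C8, C2-C4 and C10-C9 drop to single bonds. C9 thus ends as the methyl carbon, and C3 as the methylene end.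

The forecaster reasoned that the two termini were carbons of one primary type. It reasoned that reactant and product were both linearly conjugated trienes with one terminal methyl and one terminal methylene. It concluded that the step should be very nearly thermoneutral. A symmetric transition state should then result, with the hydrogen midway between C3 and C9. The forecaster expected the transition state to be central. Both partial bonds were expected to share one stretched length, clearly beyond a normal carbon-hydrogen bond and short of a nonbonded contact. The forecaster pictured the triene coiling into a shallow helix. It judged that coil a comfortable arrangement for the passage of the hydrogen, and it inferred its barrier from that.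

Now to the energies of the step. The level is ωB97M-V/def2-TZVP//B3LYP-D3(BJ)/def2-SVP in the gas phase and the energies are given in electronic energy, unless something else is named; a barrier is counted from the reactant at its lowest located minimum. The calculation places a reaction energy of 1.0 kcal/mol in electronic energy between the separate, relaxed molecules of the two sides at ωB97M-V/def2-TZVP//B3LYP-D3(BJ)/def2-SVP in the gas phase on this step. For the climb to the saddle point, it gives a barrier in electronic energy above the reactant at its lowest located minimum at ωB97M-V/def2-TZVP//B3LYP-D3(BJ)/def2-SVP in the gas phase that comes to 27.8 kcal/mol. The blind forecast of 22.0 kcal/mol for the barrier in electronic energy above the reactant at its lowest located minimum at ωB97M-V/def2-TZVP//B3LYP-D3(BJ)/def2-SVP in the gas phase came out 5.8 kcal/mol too low.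

Next come the two bonds to the moving hydrogen. For the bond that forms, the optimised structures have H3-C9 measuring 1.11 Å at the product end of the path and H3-C9 measuring 1.37 Å at the transition state. The forecast of 1.40 Å for H3-C9 came out 0.03 Å too long, which counts as a hit. For the bond that breaks, they have H3-C3 measuring 1.11 Å at the reactant end of the path and H3-C3 measuring 1.37 Å at the transition state. The forecast of 1.40 Å for H3-C3 came out 0.03 Å too long, which counts as a hit.

How far have the bonds come at the saddle point? Charges are IAO charges and bond orders are Wiberg bond orders in the IAO basis, at B3LYP-D3(BJ)/def2-SVP. The two bonds to the hydrogen carry a bond order of 0.45 for H3-C9 at the transition state and a bond order of 0.45 for H3-C3. Along the chain, the saddle point has a bond order of 1.37 for C3-C6, a bond order of 1.43 for C8-C2 and a bond order of 1.40 for C4-C10. The other three chain bonds have a bond order of 1.44 for C6-C8, a bond order of 1.36 for C2-C4 and a bond order of 1.38 for C10-C9. The moving atom carries a charge of 0.14 e on H3 at the reactant end of the path and a charge of 0.16 e on H3 at the transition state. The terminus that loses it carries a charge of -0.39 e on C3 at the reactant end of the path and a charge of -0.33 e on C3 at the transition state. The terminus that receives it carries a charge of -0.27 e on C9 at the reactant end of the path and a charge of -0.33 e on C9 at the transition state.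

Progress along the path can be stated bond by bond. H3-C9 has covered 49% of the way to its product bond order, and H3-C3 has covered 52% of the way to its product bond order. The two forming and breaking bonds have made 50% of their change in bond order on average. The step has a synchronicity of 0.96 at the transition state. At the transition state, H3-C3 and H3-C9 are about equally far along. The path has a single stage. As for the position of the saddle point, the blind forecast that the transition state would be central holds: the saddle point is central.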